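What exactly happens to the atoms of this tetrazole when it gives off dinitrogen?

Start with the groups on the reacting atoms, as the drawing has them: `COC(=O)c1ccc(-[n:3]2[n:6][n:9][c:7](C(F)(F)F)[n:2]2)cc1>>COC(=O)c1ccc([N-:3][N+:2]#[C:7]C(F)(F)F)cc1.[N:6]#[N:9]`. C7 carries a trifluoromethyl group, and N3 carries a benzene ring whose para position holds a methyl ester group, while N2, N6 and N9 carry no group at all.

The step drawn here, read from left to right, is a loss of dinitrogen from a 2-substituted tetrazole to a nitrile imine.

Take the left side now. The tetrazole `COC(=O)c1ccc(-[n:3]2[n:6][n:9][c:7](C(F)(F)F)[n:2]2)cc1` has a five-membered ring of four nitrogens and one carbon. Going round it by label, N3 is bonded to N6, N6 to N9, N9 to C7, C7 to N2, and N2 back to N3.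

On the right stand two molecules. One is the nitrile imine `COC(=O)c1ccc([N-:3][N+:2]#[C:7]C(F)(F)F)cc1`, an open chain in which N3 is bonded to N2 and N2 to C7. It is drawn with formal charges: negative on N3, positive on N2. The other is dinitrogen `[N:6]#[N:9]`, made of N6 and N9.

Compare the two sides and two ring bonds are gone: C7-N9 breaks and N3-N6 breaks. No bond on the right joins two atoms that were unbonded on the left. C7-N2 is drawn as a triple bond in the nitrile imine, and N6-N9 as a triple bond in dinitrogen. C7 now has two neighbours, N2 and the carbon of the trifluoromethyl group. N3 also has two, N2 and the attached carbon of the benzene ring.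

All energies are electronic energies in the gas phase; reaction energies are differences between the separate, relaxed molecules of the two sides; the geometries come from B3LYP-D3(BJ)/def2-SVP and stay the same at both levels. For this step the calculation gives a reaction energy of 17.3 kcal/mol at B3LYP/def2-SVP and of 20.8 kcal/mol at B3LYP-D3(BJ)/def2-SVP; the shift is +3.5 kcal/mol. For this class (274 counted steps), the shift has a median of +3.6 kcal/mol, eight of ten from +2.9 kcal/mol to +4.3 kcal/mol; this step is among those counted and lies inside that span. As to a further step of the class, the class's rule gives that step's reaction energy at B3LYP-D3(BJ)/def2-SVP as the one at B3LYP/def2-SVP plus 3.6 kcal/mol, usually to within 0.7 kcal/mol, that span's farthest reach from its median; the margin is on the shift between the two levels alone, not on how accurate either level is. For this step the rule yields 17.3 kcal/mol plus 3.6 kcal/mol, that is 20.9 kcal/mol; at B3LYP-D3(BJ)/def2-SVP the calculation gives 20.8 kcal/mol; the difference, 0.1 kcal/mol, is inside the margin.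

How often such an estimate holds was counted on some computed cases of the class; for further cases it may hold less often.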